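Two bonds have to be broken in `C/C(C(=O)N(C)C)=[C:2]1\[CH2:8][C:4](=O)[O:5]1>>CC(C(=O)N(C)C)=[C:2]=[O:5].O=[C:4]=[CH2:8]`: C8-C2 and C4-O5 are lost, and no new bond joins atoms that were apart in the reactant. The reactant is a lactone with a four-membered ring and one exocyclic carbon-carbon double bond. Its ring carbon C2 carries the ring oxygen O5 and the ring methylene C8, and it is the inner end of the exocyclic double bond. The outer end of that double bond bears a methyl group and a dimethylamide group. C4 is the lactone carbonyl carbon, with its carbonyl oxygen outside the ring, and stands between C8 and O5. C8 bears two hydrogens and no further group. The loss of the two ring bonds opens the ring into two molecules. C8-C4 rises to a double bond, which gives the unsubstituted ketene, with C8 as its methylene end and C4 as its central carbon. O5-C2 rises to a double bond, which gives the substituted ketene, with C2 as its central carbon.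

This reaction's class has a card (a summary in numbers, counted over reactions of one class), which rests on 54 reactions of our own computing; each is, as drawn, a [2+2] cycloreversion of a 4-alkylidene beta-lactone to two ketenes; without exception they start from a beta-lactone with no group at position 3 and an exocyclic double bond at position 4 whose outer carbon bears either one group or methyl and a second group, a 4-isopropylidene beta-lactone with one group at position 3, or a 4-methylene beta-lactone with methyl and a second group at position 3. All energies here are electronic, at ωB97M-V/def2-TZVP//B3LYP-D3(BJ)/def2-SVP in the gas phase, and a barrier is measured from the minimum at the reactant end of the path. On the card the middle eight tenths of the barriers run from 45.1 kcal/mol to 54.1 kcal/mol, around a median of 49.7 kcal/mol. The card's test on itself: each member is left out in turn and given the median of the others; the mean absolute error is 2.6 kcal/mol, and 52% of the estimates lie within two kcal/mol. The estimate for this reaction is 49.7 kcal/mol: the median of the members beside it. This reaction's barrier from the calculation itself is 49.1 kcal/mol. That lies inside the span of the card's middle eight tenths. 0.6 kcal/mol too high: so the estimate came out, a miss smaller than the card's mean error of 2.6 kcal/mol. At the saddle point, eight of ten of the card's reactions show C8-C2 at 1.61 Å to 1.77 Å; estimate 1.65 Å, calculation 1.67 Å; eight of ten of the card's reactions show C4-O5 at 2.32 Å to 2.46 Å; estimate 2.42 Å, calculation 2.40 Å.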